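`N#C[CH2:4][NH2:5]`

Student: When the hydrogen in aminoacetonitrile hops from the carbon to the nitrogen next door, how does that actually look along the way?

Tutor: Start with the ring in which everything happens. It has three atoms: the carbon C4, the amine nitrogen N5 and the hydrogen H4. C4 and N5 are bonded to each other in the reactant and stay bonded in the product, and H4 travels across that bond. The reactant is `N#C[CH2:4][NH2:5]`. C4 carries the cyano group, the amino group and H4. The product is `N#C[CH-:4][NH3+:5]`, where the drawn structure puts a negative formal charge on C4 and a positive one on N5. The whole step reads `N#C[CH2:4][NH2:5]>>N#C[CH-:4][NH3+:5]`.

Two bonds change. C4-H4 breaks. N5-H4 forms. Nothing else in the drawing is touched, so the cyano group keeps its place on C4 throughout.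

That leaves several things open. How high does the energy go while H4 crosses? Where on the way does the transition state lie? And how far has each of the two bonds come when the top is reached?

We need two conventions to read the numbers. For the energies, what follows is electronic energy at B3LYP-D3(BJ)/def2-SVP in the gas phase wherever nothing else is named, with each barrier counted from the minimum at the reactant end of the path. For the bonds, bond orders are Wiberg bond orders in the IAO basis and charges are IAO charges.

Now walk from the reactant end. Near the start of the stretch, look at how close H4 stands to N5 and what it still has with C4: the calculation gives that at 14% of the stretch of the path in which the bonds change the electronic energy at B3LYP-D3(BJ)/def2-SVP in the gas phase is 45.7 kcal/mol above the minimum at the reactant end of the path, with N5-H4 at 1.49 Å (bond order 0.08), C4-H4 at 1.14 Å (0.80).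

Next, keep your eye on the same two distances and the same two bond orders, and ask where the top of the path is. According to the calculation, the transition state lies at 59% of the stretch of the path in which the bonds change. Looking at H4 between its two partners there, the calculation finds that at 59% of the stretch of the path in which the bonds change the electronic energy at B3LYP-D3(BJ)/def2-SVP in the gas phase is 69.4 kcal/mol above the minimum at the reactant end of the path, with N5-H4 at 1.16 Å (bond order 0.52), C4-H4 at 1.40 Å (0.33).

How do the two bond changes stand relative to each other at that place? By the calculation, at the transition state, C4-H4 and N5-H4 are about equally far along. The midpoints of the two changes can be placed as well: C4-H4 is half changed at 48% of the stretch of the path in which the bonds change, and N5-H4 is half changed at 52% of that stretch.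

What about the character of the transition state and the shape of the path as a whole? In the calculation, judged by how far the bond changes have come, the transition state is late, and the path has a single stage.

That brings us to your question of height. For H4 crossing from C4 to N5 the calculation gives a barrier of 69.4 kcal/mol in electronic energy above the minimum at the reactant end of the path at B3LYP-D3(BJ)/def2-SVP in the gas phase. On the same geometries, a second calculation gives a barrier of 71.4 kcal/mol in electronic energy above the minimum at the reactant end of the path at ωB97M-V/def2-TZVP//B3LYP-D3(BJ)/def2-SVP in the gas phase.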